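Student: Which bonds are made and which are lost in `CC(=O)[C:7]#[N+:3][S-:1].c1coc([CH:6]=[O:5])n1>>CC(=O)[C:7]1=[N:3][S:1][C@H:6](c2ncco2)[O:5]1`, and what margin do I keep on a further step of its kind?

Tutor: Two bonds have to be made, C7-O5 and S1-C6, and none has to break outright. As drawn, from left to right, this step is a 1,3-dipolar cycloaddition of a nitrile sulfide to a carbonyl group. Take the left side one molecule at a time. In the nitrile sulfide, S1 carries a formal negative charge and N3 a formal positive charge; N3 is joined to S1 and, by a triple bond, to C7. An acetyl group stands on C7. The other molecule is an aldehyde built on an oxazole, a five-membered ring with one oxygen and one nitrogen. Its formyl group, with C6 double-bonded to O5, hangs on the ring carbon between that oxygen and that nitrogen, and C6 carries one hydrogen. The right side is a single neutral molecule with a second five-membered ring, running C7, N3, S1, C6, O5. In it, C7-N3 is drawn as a double bond, and O5-C6 drops to a single bond. C6 is a stereocentre there, bearing hydrogen, the oxazole ring, S1 and O5.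

The energies are electronic, in the gas phase; reaction energies are differences between the separate, relaxed molecules of the two sides; both levels are run on one set of geometries, from B3LYP-D3(BJ)/def2-SVP. The reaction energy of this step is -32.8 kcal/mol at B3LYP-D3(BJ)/def2-SVP, -29.8 kcal/mol at B3LYP-D3(BJ)/def2-TZVP; the shift is +3.0 kcal/mol. For this class (63 counted steps), the median shift is +2.9 kcal/mol, with eight of ten between +2.2 kcal/mol and +3.5 kcal/mol; this step is among those counted and lies inside that span. With a further step of this class in hand, add 2.9 kcal/mol to the value at B3LYP-D3(BJ)/def2-SVP, and the result estimates that step's reaction energy at B3LYP-D3(BJ)/def2-TZVP, allowing 0.7 kcal/mol (how far that span reaches from its median); it is the shift's spread that the margin measures: how near either level comes to the true value is another matter. Worked on this step, -32.8 kcal/mol plus 2.9 kcal/mol makes -29.9 kcal/mol, where B3LYP-D3(BJ)/def2-TZVP gives -29.8 kcal/mol, 0.1 kcal/mol away, inside the margin. B3LYP-D3(BJ)/def2-TZVP puts this step's reaction energy too high: on the same geometries ωB97M-V/def2-TZVP gives -42.8 kcal/mol.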